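Start with what is drawn. The reactant `[H]/[N:4]=[C:6](N)/C(=C(\N)C=C)[NH2:7]` carries an imine nitrogen, N4, double-bonded to C6, and C6 also bears an amino group. The carbon next to C6 holds the amino nitrogen N7, one of whose hydrogens is H7. That same carbon is double-bonded to a further carbon with its own amino group and a vinyl group. In the product `[H]/[N:7]=C(/C(=[NH2+])C=C)[C-:6](N)[NH2:4]` the former H7 sits on N4, N4-C6 and the former carbon-carbon double bond beside C6 are drawn as single bonds, C6 is drawn with a formal negative charge, N7 is drawn as an imine, and the remote amino group is drawn as an iminium with the positive charge. Two bonds to hydrogen change as drawn: N7-H7 breaks and N4-H7 forms. N7, its carbon, C6, N4 and H7 make up a ring of five atoms at the transition state.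

What would one expect from that picture alone? The forecaster reasoned that a hydrogen passing between two nitrogens across such a ring, with nothing to carry it, should cost a good deal of energy. The forecaster judged that the charge-separated product should lie above the neutral reactant, and it reasoned that the transition state should therefore come late. The forecaster thought that N7 would have to release H7 before N4 could take it up, so that N7-H7 would change before N4-H7. It expected a single smooth stage through one transition state.

Now along the path. Two conventions are needed for that: energies are given in electronic energy at B3LYP-D3(BJ)/def2-SVP in the gas phase, unless something else is named, and a barrier is counted from the minimum at the reactant end of the path, and bond orders are Wiberg bond orders in the IAO basis.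

The place to look is H7 between its two nitrogens. 49% into the stretch of the path in which the bonds change, the electronic energy at B3LYP-D3(BJ)/def2-SVP in the gas phase stands at 32.8 kcal/mol above the minimum at the reactant end of the path; N4-H7 is 1.19 Å long (bond order 0.55), N7-H7 is 1.51 Å long (0.34). On the sequence of the two bonds to hydrogen: the blind forecast that N7-H7 would change before N4-H7 along the path does not hold: along the path N4-H7 and N7-H7 change together.

Where does the top of the climb lie? On its position: the forecast that the transition state would be late holds: judged by how far the bond changes have come, the transition state is late. The calculation gives a barrier of 35.1 kcal/mol in electronic energy above the minimum at the reactant end of the path at B3LYP-D3(BJ)/def2-SVP in the gas phase. A second level on the same geometry gives a barrier of 37.5 kcal/mol in electronic energy above the minimum at the reactant end of the path at ωB97M-V/def2-TZVP//B3LYP-D3(BJ)/def2-SVP in the gas phase. On the height of the climb: the blind forecast of 36.0 kcal/mol for the barrier in electronic energy above the minimum at the reactant end of the path at B3LYP-D3(BJ)/def2-SVP in the gas phase came out 0.9 kcal/mol too high, which counts as a hit.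

What remains is the product end of the stretch, where the thing to check is the distance of H7 from N7 and the energy there. 96% into the stretch of the path in which the bonds change, the electronic energy at B3LYP-D3(BJ)/def2-SVP in the gas phase stands at 33.2 kcal/mol above the minimum at the reactant end of the path; N4-H7 is 1.03 Å long (bond order 0.81), N7-H7 is 2.02 Å long (0.07). On the shape of the path: the blind forecast that the path would run in one stage holds: the path runs in one stage.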